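`C1C[C@@H:6]([O:3][CH:7]=[O:4])[CH2:1]C1>>[OH:4][CH:7]=[O:3].C1C[CH:6]=[CH:1]C1`

Of the two oxygen atoms of the formate group and the carbon atoms of the ring next to them, whose charge changes most toward the negative on the way to the transition state?

The reactant is a formate ester of a five-membered carbon ring, and the products are formic acid and the ring with one double bond. H1-O4 forms, while H1-C1 breaks and C6-O3 breaks. In the calculation, where the path ends, the product molecules lie side by side in one complex.

Reactant end of the path, transition state, product end: in that order, the named atoms' IAO charges, at B3LYP-D3(BJ)/def2-SVP, in e: H1 0.14, 0.27, 0.34; C1 -0.26, -0.31, -0.15; C6 0.09, 0.11, -0.14; O3 -0.34, -0.49, -0.45; C7 0.40, 0.41, 0.41; O4 -0.45, -0.48, -0.46.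

O3 is the single-bonded oxygen of the ester, placed between the ring carbon C6 and the formyl carbon C7, and among the named atoms O3 has become more negative by 0.15 e on the way to the transition state, more than any other.

H1 is the hydrogen on the ring carbon C1, the neighbour of the carbon that bears the formate group, and among the named atoms H1 has become more positive by 0.13 e on the way to the transition state, more than any other.

Signs left aside, there is more charge on the named atoms at the transition state than at the reactant end of the path or at the product end.

Bond by bond, the Wiberg order (IAO basis, at B3LYP-D3(BJ)/def2-SVP) at the reactant end of the path, the transition state, the product end: H1-O4 0.00, 0.33, 0.77; H1-C1 0.95, 0.49, 0.04; C6-O3 0.89, 0.29, 0.00; C1-C6 1.00, 1.33, 1.86; O3-C7 1.14, 1.51, 1.80; C7-O4 1.80, 1.44, 1.15.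

C6-O3 joins the ring to the ester oxygen, and H1-O4 joins the ring hydrogen to the carbonyl oxygen of the formate group; among the bonds that form or break the one furthest along at the transition state is C6-O3, which breaks, at 68% of its change in bond order; the one least far along is H1-O4, which forms, at 42%.

Reactant end of the path, transition state, product end: in that order, the sum of the Wiberg orders of the changing bonds that end at one atom: O3 (C6-O3 and O3-C7): 2.03, 1.80, 1.80, the transition state's neither the lowest nor the highest of the three by as much as 0.10; H1 (H1-O4 and H1-C1): 0.95, 0.82, 0.81, the transition state's neither the lowest nor the highest of the three by as much as 0.10.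

The reacting atoms H1, C1, C6, O3, C7 and O4 form a ring of six atoms at the transition state, for which the calculation gives a barrier of 47.0 kcal/mol in electronic energy above the reactant at its lowest located minimum at ωB97M-V/def2-TZVP//B3LYP-D3(BJ)/def2-SVP in the gas phase.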